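A: The forecaster could see the structures and the bonds that change; it could see no number of the calculation. The reaction as drawn is `O(c1c([c:3]([O-:6])c(C/C=C/c2ccccc2)cc1)OCC=C(C)C)C.[CH3:8][Br:7]>>C(=C\c1ccccc1)/Cc1[c:3]([O:6][CH3:8])c(OCC=C(C)C)c(OC)cc1.[Br-:7]`.

B: The step is a substitution of halide by an aryloxide. What do the drawn structures give you?

A: O6 is bonded to C3 and carries the negative charge. The bromomethane brings C8 bonded to Br7. O6-C8 forms and C8-Br7 breaks.

B: What did the forecaster make of the barrier?

A: The forecaster expected O6 to attack C8 from the back. It argued that this oxygen would be less reactive than a bare one because its charge would be spread into the ring. The ether oxygens on the ring should push some density back, and the forecaster thought that a methyl carbon could be approached without much trouble. Contacts with the side chain should help hold the partners together. Those contacts would be partly lost in the tight arrangement of the transition state, which would raise the barrier slightly.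

B: And the geometry?

A: The forecaster judged the step clearly exothermic. It reasoned that bromide would be a far better-stabilised anion than this oxygen anion and that a strong carbon-oxygen bond would be gained. The transition state should then be somewhat early. The carbon-bromine bond should be stretched there, and the forecaster expected the forming carbon-oxygen bond to be long compared with its final length.

B: Which calculation answers that?

A: Coordinates and energies rest on OrbMol v2 (a neural network potential). Throughout, counting starts at the two partners' complex, in gas-phase electronic energy, save where noted.

B: How high is the climb?

A: The calculation finds a 12.9 kcal/mol barrier. The blind guess of 13.0 kcal/mol for the barrier came out 0.1 kcal/mol too high. One starting conformer underlies the barrier.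

B: What about the bonds at the transition state?

A: Here GFN2-xTB gave charges and Wiberg bond orders. The optimised structure shows O6-C8 with a bond order of 0.34 at the transition state, C8-Br7 with a bond order of 0.55 and C3-O6 with a bond order of 1.27. As for the charges, the substrate has given up charge at the transition state, and the bromomethane has taken up charge at the transition state.

B: And the distances, beginning with the forming bond?

A: The product has an O6-C8 separation of 1.44 Å in the path's last minimum. The saddle point has O6-C8 measuring 2.02 Å in the transition state. The guess of 2.03 Å for O6-C8 proved 0.01 Å too long.

B: The breaking bond?

A: The reactant shows C8-Br7 of length 1.96 Å at the reactant end. The saddle point shows C8-Br7 at 2.38 Å at the saddle. The guess of 2.25 Å for C8-Br7 was 0.13 Å too short. The potential imitates ωB97M-V with def2-TZVPD.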